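The ring in which the bonds change holds five atoms at the saddle point of `CC(C)/[CH:3]=[S+:8]/[O-:7].Fc1ccc([C:1]#[CH:5])cc1>>CC(C)[C@@H:3]1[S:8][O:7][CH:5]=[C:1]1c1ccc(F)cc1`: C3, S8, O7, C5 and C1. Three of them come from the sulfur partner on the left and two from the alkyne.

What does the sulfur partner bring? It brings a chain of three atoms. C3 carries the isopropyl group and one hydrogen, and it is doubly bonded to S8. S8 bears a formal positive charge. O7 is joined to S8 by a single bond and bears a formal negative charge, so the two formal charges stand on neighbouring atoms. The two ends of the chain are C3 and O7.

What does the alkyne bring? It brings two carbons joined by a triple bond. C1 carries a phenyl ring with fluorine in the para position, and C5 is the terminal carbon with its one hydrogen.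

Which bonds are new? C3-C1 forms between the carbon of the sulfur partner and the aryl-bearing carbon of the alkyne. O7-C5 forms between the oxygen and the terminal carbon. Both arise in the same step, and no atom leaves: every atom of the two partners is still there in the product.

What becomes of the bonds already present? C3-S8 drops to a single bond. C1-C5 is drawn as a triple bond in the alkyne and as a double bond in the product. S8-O7 is drawn single on both sides, and the product carries no formal charges.

What does the product look like? It is a five-membered ring that runs C3, S8, O7, C5, C1 and back to C3, with sulfur bonded directly to oxygen. The aryl group stays on C1 and the hydrogen on C5, on either end of the ring's double bond. C3, with its isopropyl group and hydrogen, is a stereocentre.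

How high is the barrier of this step?

No structure was relaxed in a solvent: each number there rests on single points at the gas-phase geometries and is set against the gas phase; energies are electronic, at B3LYP-D3(BJ)/def2-SVP, the barrier counted from the complex of the two partners; 0.5 kcal/mol or less counts as about the same. In the calculation the step has a barrier of 18.3 kcal/mol in the gas phase.

Acetonitrile raises the barrier by 1.9 kcal/mol in the conductor-like model and raises it by 1.4 kcal/mol in SMD. Toluene raises the barrier by 1.0 kcal/mol in the conductor-like model and raises it by 0.6 kcal/mol in SMD. In the conductor-like model the barrier comes out 0.9 kcal/mol higher in acetonitrile than in toluene.

What of the atoms themselves?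

By charge is meant the IAO charge. The labelled atoms are C3, S8 and O7 of the sulfur partner and C1 and C5 of the alkyne, and at them C3-C1 and O7-C5 form and C3-S8 and C1-C5 change in order, while S8-O7 changes only in its computed order. At the transition state the labelled atoms bear 0.49 e less charge, signs aside, than at the reactant end of the path. Of every 100 steps computed alike whose labelled atoms bear over 0.10 e less charge, signs aside, at the transition state, acetonitrile in the conductor-like model lowers the barrier in 31, leaves it about the same in 35 and raises it in 34: this step is one of the 34 with the higher barrier; in SMD acetonitrile raises this step's barrier. Oxidised sulfur needs a larger basis than def2-SVP. On the same geometries the more reliable ωB97M-V/def2-TZVP gives this step a gas-phase barrier of 27.0 kcal/mol.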